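Exam question: for the step `COC(=O)c1ccc(/[C:6]([CH3:8])=[CH:1]/[CH:2]=[O:7])cc1>>COC(=O)c1ccc([C:6](=[CH2:8])/[CH:1]=[CH:2]\[OH:7])cc1`, how high is the barrier, how long are the two changing bonds to H8 at the transition state, and what does that transition state look like?

The forecaster pictured a cyclic transition state with H8 sitting between C8 and O7. As drawn, from left to right, this step is a [1,5] sigmatropic shift of hydrogen from a methyl group, cis to the carbonyl group, to the oxygen of an enone or enal, giving a dienol.

Read from the drawing, C6 carries the methyl carbon C8, the aryl ring with its ester group, and a double bond to C1. C1 is joined to C2, and C2 carries a double bond to O7. On the product side the former H8 sits on O7. H8-C8 breaks and H8-O7 forms. C8-C6 rises to a double bond and C1-C2 rises to a double bond, while C6-C1 drops to a single bond and C2-O7 drops to a single bond. The ester group and the ring are drawn alike on both sides.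

The forecaster reasoned that H8-C8 was a strong bond. It assumed that no heteroatom on C8 would activate H8. From those two points it reasoned its way to a single figure for the barrier. The forecaster assumed that the dienol would be less stable than the aldehyde, which would make the step endothermic. The transition state should then resemble the product. H8-C8 should already be stretched at that point, and H8-O7 should already be short. The forecaster concluded that the position would be late. It guessed a distance for each of the two bonds on the same reasoning.

Now to the calculation, with the geometry taken up at the start and the energy behind it. For the numbers that answer these questions, here the level is ωB97M-V/def2-TZVP//B3LYP-D3(BJ)/def2-SVP in the gas phase, energies are told in electronic energy and a barrier is measured from the reactant at its lowest located minimum, save where something else is named.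

The saddle point is where the two distances are settled. The bond that breaks has an H8-C8 distance of 1.09 Å at the reactant end of the path and an H8-C8 distance of 1.40 Å at the transition state. The forecast of 1.38 Å for H8-C8 is 0.02 Å shorter than the calculated value and counts as a hit. For the bond that forms, the optimised structures have an H8-O7 distance of 0.97 Å at the product end of the path and an H8-O7 distance of 1.25 Å at the transition state. The forecast of 1.27 Å for H8-O7 is 0.02 Å longer than the calculated value and counts as a hit.

The height of the climb is the next question. Keeping the structures of the saddle point and of the minima on both sides as B3LYP-D3(BJ)/def2-SVP gave them, the barrier in electronic energy above the reactant at its lowest located minimum in the gas phase is 26.4 kcal/mol at B3LYP-D3(BJ)/def2-SVP, 27.9 kcal/mol at M06-2X/def2-TZVP, 29.0 kcal/mol at ωB97X-D/6-311+G(d,p), 28.8 kcal/mol at ωB97X-D/def2-TZVP and 28.4 kcal/mol at ωB97M-V/def2-TZVP. The blind forecast of 36.0 kcal/mol for the barrier in electronic energy above the reactant at its lowest located minimum at ωB97M-V/def2-TZVP//B3LYP-D3(BJ)/def2-SVP in the gas phase lies 7.6 kcal/mol over the calculated value.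

The medium comes in as a further question on the same climb. Going from the gas phase to a conductor-like polarizable continuum model of acetonitrile at B3LYP-D3(BJ)/def2-SVP, in electronic energy, raises the barrier, counted from the reactant at its lowest located minimum, by 1.1 kcal/mol. Going from the gas phase to a conductor-like polarizable continuum model of toluene at B3LYP-D3(BJ)/def2-SVP, in electronic energy, moves the barrier, counted from the reactant at its lowest located minimum, by 0.6 kcal/mol: the two values count as about the same. Going from the gas phase to the SMD (solvation model based on density) continuum model of toluene at B3LYP-D3(BJ)/def2-SVP, in electronic energy, moves the barrier, counted from the reactant at its lowest located minimum, by 0.5 kcal/mol: the two values count as about the same.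

The product end of the step carries a reaction energy that comes to 7.5 kcal/mol between the reactant and the product, each at its lowest located minimum, in electronic energy at ωB97M-V/def2-TZVP//B3LYP-D3(BJ)/def2-SVP in the gas phase.

What remains is the look of the transition state, and for that question the charges are IAO charges and the bond orders are of Wiberg's kind, in the IAO basis, at B3LYP-D3(BJ)/def2-SVP. The two bonds to the migrating hydrogen stand at a bond order of 0.43 for H8-C8 at the transition state and a bond order of 0.42 for H8-O7. In the chain between them the saddle point has a bond order of 1.36 for C8-C6 and a bond order of 1.41 for C1-C2. The other two bonds of that chain stand at a bond order of 1.34 for C6-C1 and a bond order of 1.43 for C2-O7.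

The charges on the three atoms at the ends of the shift come as pairs. The migrating hydrogen has 0.17 e on H8 at the reactant end of the path and then 0.27 e on H8 at the transition state. Its carbon has -0.41 e on C8 at the reactant end of the path and then -0.46 e on C8 at the transition state. The oxygen has -0.39 e on O7 at the reactant end of the path and then -0.41 e on O7 at the transition state.

How far each bond has come is the last thing to read. H8-C8 has covered 55% of the way to its product bond order, and H8-O7 has covered 51% of the way to its product bond order. On average the two forming and breaking bonds stand at 53% of their change in bond order. The calculation also assigns a synchronicity of 0.96 at the transition state. At the transition state, H8-C8 and H8-O7 are about equally far along. The path has a single stage. The blind forecast that the transition state would be late does not hold: the transition state is central.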